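A forecaster facing this case could see the drawn structures, the two bonds that change, the level and the gas phase as the medium; it could see no number from any calculation. The step as drawn is `[Br:8][CH2:1]CCC[N:4](CC[C@@H](C)[C@@H]1CCC(C)=CC1)CCC>>C1CC(C)=CC[C@@H]1[C@H](C)CC[N+:4]1(CCC[CH2:1]1)CCC.[Br-:8]`. In the reactant N4 carries a propyl group, a branched chain that bears a methylcyclohexene ring, and a four-carbon chain whose terminal carbon C1 holds Br8. The new bond N4-C1 forms and C1-Br8 breaks. In the products a five-membered ring holds a positively charged nitrogen, and bromide is the anion.

What happens here is a displacement of bromide by an amine of the same chain, which closes a ring.

The forecaster reasoned that two neutral groups would become a cation and an anion. It argued that nothing in the gas phase would stabilise those charges, so the barrier should be pushed up. It expected bromide as a good leaving group and an unhindered primary carbon to pull the barrier down. It also expected a nitrogen with three alkyl groups to help. It reasoned that the tether should spare the entropy cost of bringing the two reacting centres together. It expected some cost on the other side, since a five-membered closure could not reach a perfectly linear arrangement of nitrogen, carbon and bromine. The forecaster concluded that one free energy figure should cover these opposing effects. For the geometry, it reasoned that the charges would find stabilisation only late, so the transition state should look like the product. It pictured the carbon-bromine bond as strongly stretched and the forming nitrogen-carbon bond as fairly short.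

The neural network potential OrbMol v2 yielded the geometries and energies. Barriers count from the starting minimum, as gas-phase free energy (298 K, 1 atm, low modes treated after Grimme).

The height of the step comes out as a barrier of 26.1 kcal/mol. The blind forecast of 21.0 kcal/mol for the barrier proved 5.1 kcal/mol too low. The overall step carries a 4.3 kcal/mol reaction energy, from the first minimum to the last, where the products lie together as an ion pair. A single initial conformer lies behind the barrier.

The two changing bonds come next. GFN2-xTB supplied the Wiberg bond orders. Bonding around the reacting carbon comes to N4-C1 with a bond order of 0.35 in the transition state and C1-Br8 with a bond order of 0.53.

In lengths, the bond that breaks appears with C1-Br8 of length 1.96 Å at the path's reactant end and C1-Br8 at 2.52 Å in the transition structure. The forecast of 2.60 Å for C1-Br8 proved 0.08 Å too long. The bond that forms appears with N4-C1 of length 1.53 Å at the product end and N4-C1 at 2.02 Å at the transition state. The forecast of 2.05 Å for N4-C1 lay 0.03 Å too long. The potential approximates ωB97M-V with def2-TZVPD. The reaction energy is uphill only because nothing solvates the ions in the gas phase: in a polar solvent such a ring closure runs downhill, to the ammonium salt.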